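`C=[C:1]([CH:2]=[O:9])[CH:4](C)N.C[OH:5]`

Where in this step do the bonds change? They change in a ring of six reacting atoms at the saddle point: C4, C1, O5, H5, O9 and C2. The reaction as drawn is `C=[C:1]([CH:2]=[O:9])[CH:4](C)N.C[OH:5]>>C=[C:1]([O:5]C)[CH:2]([OH:9])[CH:4](C)N`. The steps classed with this one are steps that start from two molecules, taken from a public data set and computed anew; they share one pattern of bonds with it: a carbon-carbon bond forms, a carbon-oxygen bond forms, a hydrogen-oxygen bond forms, a carbon-carbon bond breaks, a hydrogen-oxygen bond breaks and a carbon-oxygen double bond becomes a single bond. The class takes in which changing bonds share an atom and leaves out all else in a structure; in size the members go up to 10 non-hydrogen atoms.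

What does each molecule bring to that ring? One molecule, `C=[C:1]([CH:2]=[O:9])[CH:4](C)N`, is an aldehyde. Its C2 carries the carbonyl oxygen O9 and one hydrogen, and is bonded to C1. C1 holds a terminal methylene group on its double bond and also bears C4. C4 is a saturated carbon with a hydrogen, a methyl group and an amino group on it. The other molecule, `C[OH:5]`, is methanol, where O5 bears a methyl group and H5.

Now the carbon skeleton. C4-C1 breaks and C2-C4 forms, which gives C4 a new partner in the carbonyl carbon. What about the methanol? O5-H5 breaks, C1-O5 forms and O9-H5 forms. At the carbonyl group, C2-O9 drops to a single bond.

What is new in the product, `C=[C:1]([O:5]C)[CH:2]([OH:9])[CH:4](C)N`? C1 now bears a methoxy group where it held C4. C2 now bears a hydroxyl group, its hydrogen, C1 and C4.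

One level throughout, B3LYP-D3(BJ)/def2-SVP, geometries and harmonic frequencies included; 298.15 K, ideal gases at 1 atm each; in this class two molecules meet at the saddle point; each barrier is taken from the separated molecules. A Gibbs free energy of activation adds to the electronic barrier the changes in zero-point energy, thermal enthalpy and, times minus the temperature, entropy. This step's barrier is 65.9 kcal/mol in electronic energy and 75.0 kcal/mol in free energy: a correction of +9.1 kcal/mol. +11.1 kcal/mol is the entropy term by itself: where two molecules moved and turned freely, one unit does so at the saddle point, and the rest has become vibration. 33 steps counted for the class: a median correction of +10.9 kcal/mol, four in five between +9.7 kcal/mol and +11.7 kcal/mol; this step's correction lies under that range. With 10.9 kcal/mol added, the electronic barrier met the barrier in free energy within 1.2 kcal/mol in at least four of five counted steps; the same serves for a further step of the class. On this step the rule predicts 76.8 kcal/mol, the calculation finds 75.0 kcal/mol, 1.8 kcal/mol away, outside the margin.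

How often such an estimate holds was counted on some computed cases of the class; for further cases it may hold less often.

This step's electronic barrier is better taken from ωB97M-V/def2-TZVP, which on the same geometries gives 74.3 kcal/mol.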